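We stand at the reactant end of the path and write the two partners and their product side by side, as drawn: `CC(=O)[C:1]#[N+:2][S-:7].C1C[C:6](=[O:9])C1>>CC(=O)[C:1]1=[N:2][S:7][O:9][C:6]12CCC2`. As drawn, from left to right, this step is a 1,3-dipolar cycloaddition of a nitrile sulfide to a carbonyl group. This way round is computed here as a rival to the other one; whether partners of these two kinds take it in an experiment is not said here.

Let us read the left side slowly. In the nitrile sulfide `CC(=O)[C:1]#[N+:2][S-:7]`, C1 carries the acetyl group and is triply bonded to N2. N2 bears the formal positive charge, and S7, attached to N2, bears the formal negative charge. The other partner is cyclobutanone, `[O:9]=[C:6]1CCC1`, a four-membered ring with a ketone carbonyl group. Its carbonyl carbon is C6 and its carbonyl oxygen is O9.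

Now the right side. The product `CC(=O)[C:1]1=[N:2][S:7][O:9][C:6]12CCC2` holds a five-membered ring and a four-membered ring, and the two rings share one carbon atom. That shared atom is C6. Walking around the new ring we meet C1, N2, S7, O9 and C6, and then C1 again. Two bonds form, C1-C6 and S7-O9. C1-N2 is drawn triple on the left and double on the right; C6-O9 is drawn double on the left and single on the right. The acetyl group stays on C1, and the three methylene groups of the ketone are drawn alike on both sides. The formal charges of the left side are gone on the right.

Two conventions go on the board next. Unless something else is named, an energy here is an electronic energy at B3LYP-D3(BJ)/def2-SVP in the gas phase, and a barrier is counted from the complex of the two partners. By bond order is meant the Wiberg bond order in the IAO basis.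

We now walk along the path with our eyes on two pairs of atoms, C1 with C6 and S7 with O9. 24% into the stretch of the path in which the bonds change, the electronic energy at B3LYP-D3(BJ)/def2-SVP in the gas phase stands at 20.8 kcal/mol above the complex of the two partners; C1-C6 is 2.21 Å long (bond order 0.19), S7-O9 is 2.62 Å long (0.11).

Where does the transition state lie? The transition state comes at 40% of the stretch of the path in which the bonds change. How high does it stand? The calculation gives a barrier in electronic energy above the complex of the two partners at B3LYP-D3(BJ)/def2-SVP in the gas phase that comes to 24.0 kcal/mol. Beside it we write a barrier in electronic energy above the complex of the two partners at ωB97M-V/def2-TZVP//B3LYP-D3(BJ)/def2-SVP in the gas phase that comes to 27.2 kcal/mol.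

How far have the bond changes come at the transition state? Judged by how far the bond changes have come at the transition state, 35% on average (under 40% early, over 60% late), the transition state is early; the per cent of the stretch says where it lies on the way, which is another measure. Along the path the bonds change in one stage.

We walk on and look again at C1-C6 and S7-O9. 74% into the stretch of the path in which the bonds change, the electronic energy at B3LYP-D3(BJ)/def2-SVP in the gas phase stands at 12.7 kcal/mol above the complex of the two partners; C1-C6 is 1.59 Å long (bond order 0.88), S7-O9 is 2.24 Å long (0.59). At 74% of that stretch the path is not yet at its end: the energy there lies 21.8 kcal/mol above the minimum at the product end of the path. For the step we write down a reaction energy in electronic energy between the minima at the two ends of the path at B3LYP-D3(BJ)/def2-SVP in the gas phase that comes to -9.1 kcal/mol. With the geometries unchanged, a better level, ωB97M-V/def2-TZVP, gives this step a reaction energy of -22.4 kcal/mol.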